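Bonds to make, read straight off `COC(=O)[c:3]1c(=O)o[cH:5][cH:9][cH:8]1.C1CC1[CH:6]=[CH2:2]>>COC(=O)[C@:3]12C(=O)O[C@H:5]([CH:9]=[CH:8]1)[CH2:2][C@@H:6]2C1CC1`: C3-C6 and C5-C2, both new carbon-carbon single bonds. The step drawn here, read from left to right, is a Diels-Alder reaction of a 2-pyrone with an alkene. Bonds to break: none outright, as drawn. The double bonds shift position. C6-C2 drops to a single bond, C3-C8 drops to a single bond, C9-C5 drops to a single bond, and C8-C9 rises to a double bond.

Left side: the pyrone `COC(=O)[c:3]1[cH:8][cH:9][cH:5]oc1=O` is a six-membered ring with one ring oxygen, a ring carbonyl next to that oxygen, and a methyl ester on the ring carbon next to the carbonyl. Its partner `[CH2:2]=[CH:6]C1CC1` is an alkene with a cyclopropyl group on one end and two hydrogens on the other. With labels: C3 carries the ester and sits between the ring carbonyl carbon and C8. C5 is bonded to the ring oxygen and carries one hydrogen, and C9 and C8 carry one hydrogen each. C6 is the alkene carbon with the cyclopropyl group and one hydrogen; C2 is the methylene end.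

Right side: `COC(=O)[C@:3]12[CH:8]=[CH:9][C@H:5]([CH2:2][C@@H:6]1C1CC1)OC2=O` is a bridged bicycle with C3 and C5 as bridgeheads, joined by three two-atom bridges: C8 with C9, the carbonyl carbon with the ring oxygen, and C6 with C2. C3 has four carbon neighbours: the ester carbon, the ring carbonyl carbon, C8 and C6. C5 has the ring oxygen, C9, C2 and one hydrogen. C6 has C3, C2, the cyclopropyl group and one hydrogen.

By reaction energy is meant the difference between the separate, relaxed molecules of the two sides; the comparison is of electronic energies in the gas phase; the geometries come from B3LYP-D3(BJ)/def2-SVP and stay the same at both levels. From B3LYP-D3(BJ)/def2-SVP to ωB97M-V/def2-TZVP this step's reaction energy goes from -26.9 kcal/mol to -32.5 kcal/mol; that is a shift of -5.6 kcal/mol. Within the class, over 317 counted steps, the same change of level shifts the reaction energy by -5.2 kcal/mol in the median, by -6.4 kcal/mol to -4.2 kcal/mol in eight of ten; this step is among those counted and lies inside that span. For a further step in this class, the class's rule gives its reaction energy at ωB97M-V/def2-TZVP as the one at B3LYP-D3(BJ)/def2-SVP less 5.2 kcal/mol, with a margin of 1.2 kcal/mol, as far as that span reaches from the median; that margin is on the change of level alone. Worked on this step, -26.9 kcal/mol less 5.2 kcal/mol makes -32.1 kcal/mol; the value computed at ωB97M-V/def2-TZVP is -32.5 kcal/mol, 0.4 kcal/mol away, inside the margin.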